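Notes on this one, drawing first: `C[C:1]([CH3:4])=[CH:9][C-:7](C)[N+:6]#[C:3]c1cccc(Cl)c1>>C[C:1](=[CH2:4])/[CH:9]=[C:7](C)\[N:6]=[CH:3]\c1cccc(Cl)c1`. The step drawn here, read from left to right, is a [1,6] shift of hydrogen from a methyl group, cis to the dipole on the far carbon of the vinyl group, to the nitrile carbon of a C-vinyl nitrile ylide, giving a 2-azatriene. Now the groups at the reacting atoms. C3 bears the aryl ring, a phenyl ring with chlorine meta to C3, and is joined to N6 by a triple bond; it carries no hydrogen. C4 is one of the two methyl groups on C1, and H4 is one of its three hydrogens. C1 is joined to C9 by a double bond, and C9 bears one hydrogen. C7 bears a methyl group and the formal negative charge, and N6, next to it, bears the formal positive charge. The chain from C4 to C3 runs through C1, C9, C7 and N6, six heavy atoms in all, with H4 on its C4 end. Now the changes. H4-C4 breaks and H4-C3 forms. Along the chain, C4-C1 rises to a double bond, C1-C9 drops to a single bond, and C9-C7 rises to a double bond. The triple bond at N6 is drawn as a double bond in the product. That product carries no formal charges; C4 is now a methylene end, and C3 now bears the former H4 beside the aryl ring. Measured from the reactant at its lowest located minimum, the two barriers share one level, B3LYP-D3(BJ)/def2-SVP in the gas phase, which also gave geometries and harmonic frequencies; in this class one molecule passes through the saddle point. Vibrations keep half a quantum each even at absolute zero: the zero-point energy; its change on the way to the saddle point goes into the barrier. This step's barrier is 10.7 kcal/mol in electronic energy and 8.1 kcal/mol with zero-point energy: a correction of -2.6 kcal/mol. Four in five of 166 counted steps of the class show a correction from -2.5 kcal/mol to -2.0 kcal/mol, median -2.2 kcal/mol; this step's correction lies under that range. An estimate for a further step of the class: its electronic barrier with 2.2 kcal/mol taken off, give or take 0.3 kcal/mol; at least four counted steps in five bear that out. Here: 10.7 kcal/mol less 2.2 kcal/mol leaves 8.5 kcal/mol, against 8.1 kcal/mol computed: 0.4 kcal/mol apart, outside the margin.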